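`COC(=O)[C:7](C(C)=O)=[N+:8]=[N-:3].C/[CH:4]=[CH:9]\OC(F)(F)F`

Start with a ring of five atoms: C7, N8, N3, C9 and C4. This is the ring in which the bonds change, and you will keep your eye on it from here on. Write the reaction down as drawn: `COC(=O)[C:7](C(C)=O)=[N+:8]=[N-:3].C/[CH:4]=[CH:9]\OC(F)(F)F>>COC(=O)[C@@:7]1(C(C)=O)[N:8]=[N:3][C@H:9](OC(F)(F)F)[C@@H:4]1C`. As drawn, from left to right, this step is a 1,3-dipolar cycloaddition of a diazo compound to an alkene.

Now read the structures with me. On the left, C7 carries an ester group and an acetyl group, and it is bonded to N8, which is bonded in turn to the terminal nitrogen N3. N8 bears a formal positive charge and N3 a formal negative charge. In the alkene, C4 and C9 share a double bond; C4 carries a methyl group, and C9 carries the oxygen of the trifluoromethoxy group. On the right, you can walk round the new ring: C7 to N8, N8 to N3, N3 to C9, C9 to C4 and C4 back to C7. Two bonds form, C7-C4 and N3-C9. C7-N8 drops to a single bond. C4-C9 drops to a single bond. The ester and the acetyl group stay on C7, the methyl group stays on C4, and the trifluoromethoxy group stays on C9.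

You need two conventions for the numbers. The level is B3LYP-D3(BJ)/def2-SVP in the gas phase, the energies are given in electronic energy and a barrier is counted from the complex of the two partners, unless something else is named. By bond order is meant the Wiberg bond order in the IAO basis.

Your two gauges along the path are C7-C4 and N3-C9. Start reading them here. Once 4% of the stretch of the path in which the bonds change lies behind, the electronic energy at B3LYP-D3(BJ)/def2-SVP in the gas phase has come to 16.1 kcal/mol above the complex of the two partners; C7-C4 measures 2.62 Å (bond order 0.06), N3-C9 measures 2.48 Å (0.06).

Where does the transition state lie? The transition state is reached at 44% of the stretch of the path in which the bonds change. How high does it stand? The climb comes out as a 28.9 kcal/mol barrier above the complex of the two partners, in electronic energy at B3LYP-D3(BJ)/def2-SVP in the gas phase. Beside it stands a 31.3 kcal/mol barrier above the complex of the two partners, in electronic energy at ωB97M-V/def2-TZVP//B3LYP-D3(BJ)/def2-SVP in the gas phase.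

Do C7-C4 and N3-C9 change together or one after the other? Along the path N3-C9 and C7-C4 change together. And where does each of them stand in its change? C7-C4 has made half of its change by 52% of the stretch of the path in which the bonds change, and N3-C9 has made half of its change by 50% of that stretch.

Now read C7-C4 and N3-C9 once more, on the other side of the transition state. Once 75% of the stretch of the path in which the bonds change lies behind, the electronic energy at B3LYP-D3(BJ)/def2-SVP in the gas phase has come to 16.4 kcal/mol above the complex of the two partners; C7-C4 measures 1.88 Å (bond order 0.75), N3-C9 measures 1.82 Å (0.74). From the point at 75% of that stretch the energy has 25.1 kcal/mol yet to fall to the minimum at the product end of the path. The calculation gives a reaction energy of -8.7 kcal/mol between the minima at the two ends of the path, in electronic energy at B3LYP-D3(BJ)/def2-SVP in the gas phase. With the geometries unchanged, a better level, ωB97M-V/def2-TZVP, gives this step a reaction energy of -17.2 kcal/mol.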